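`C[n:4]1[n:6][n:2][c:8](-c2ccccc2Br)[n:1]1`

Which bonds change in this step, and what barrier does it carry? A methyl group sits on N4, and a phenyl ring sits on C8, with bromine on the ring carbon next to its point of attachment, in the reaction `C[n:4]1[n:6][n:2][c:8](-c2ccccc2Br)[n:1]1>>C[N-:4][N+:1]#[C:8]c1ccccc1Br.[N:6]#[N:2]`. As drawn, from left to right, this step is a loss of dinitrogen from a 2-substituted tetrazole to a nitrile imine. The reactant is a neutral five-membered ring of four nitrogens and one carbon, joined in the sequence N4, N6, N2, C8, N1 and back to N4. C8 is the one ring carbon, flanked by N1 and N2, while N6 and N2 are bare nitrogens with no substituent. Two bonds break: C8-N2 and N4-N6. Each of them joins a substituted ring atom to one of these two bare nitrogens. N6 and N2 leave as dinitrogen, in which N6-N2 is drawn as a triple bond. The open-chain product runs from N4, with its formal negative charge, through N1, with its formal positive charge, to C8, and C8-N1 is drawn as a triple bond. Every barrier is taken from the reactant at its lowest located minimum; all barriers rest on electronic energies from B3LYP-D3(BJ)/def2-SVP; a solvent model enters by single points alone, on the geometries optimised in the gas phase. In a conductor-like polarizable continuum model of acetonitrile this step's barrier is 44.9 kcal/mol; in the SMD (solvation model based on density) continuum model of acetonitrile it is 45.9 kcal/mol: the change of model shifts the barrier by +1.0 kcal/mol. Among the steps counted for the class, 274 in all, the shifts centre on a median of +1.1 kcal/mol, with eight of ten inside +0.7 kcal/mol to +1.3 kcal/mol; this step belongs to those counted and lies within that span. For a further step that belongs to this class, the barrier in the SMD model of acetonitrile is estimated as the one in the conductor-like model of acetonitrile plus 1.1 kcal/mol; the margin that goes with the estimate is 0.4 kcal/mol (so far does the span reach from its median); no error of a continuum model is in that margin, only the spread of the shift. This step's barrier by the rule is 44.9 kcal/mol plus 1.1 kcal/mol, which is 46.0 kcal/mol; the barrier computed in the SMD model of acetonitrile is 45.9 kcal/mol; the gap, 0.1 kcal/mol, lies inside the margin; with nothing added the gap would be 1.0 kcal/mol.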